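How does this ring take up the alkyne, and how high is the barrier?

Let us start with the groups on the reacting atoms in `C[c:10]1[n:7][n:8][cH:2][n:11][n:9]1.CCO[C:1]#[CH:4]>>CCO[C:1]1=[CH:4][C@H:2]2[N:8]=[N:7][C@:10]1(C)[N:9]=[N:11]2`. On the ring, C10 carries a methyl group and C2 carries a hydrogen, and each of them sits between two ring nitrogens. On the alkyne, C1 carries the ethoxy group and C4 carries a hydrogen. Two bonds form, C10-C1 and C2-C4, and the product as drawn has double bonds at N7-N8, N9-N11 and C1-C4. The step drawn here, read from left to right, is a Diels-Alder reaction of an azine with an alkyne. One term for what comes next: by bond order is meant the Wiberg bond order in the IAO basis.

The forecaster reasoned that the four ring nitrogens and the ethoxy group would suit the two partners to each other, and that this match should keep the barrier down. It reasoned that the oxygen would build negative character on C4. It argued that C2 would be more electrophilic than C10. The strongest contact should then be between C4 and C2, so C2-C4 should run ahead of C10-C1. The forecaster thought the alkyne could not hold a charged intermediate, so the second bond should close continuously in one stage. The forecaster expected a central transition state with one bond well formed and the other still long.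

Now walk along the path. Unless something else is named, barriers are counted from the complex of the two partners and given in electronic energy, in the gas phase, at B3LYP-D3(BJ)/def2-SVP. Watch C10-C1 and C2-C4 on the climb. 25% into the stretch of the path in which the bonds change, the electronic energy at B3LYP-D3(BJ)/def2-SVP in the gas phase stands at 18.8 kcal/mol above the complex of the two partners; C10-C1 is 2.63 Å long (bond order 0.11), C2-C4 is 2.12 Å long (0.28).

Where does the transition state lie? The transition state lies at 36% of the stretch of the path in which the bonds change. The blind forecast that the transition state would be central does not hold: at the transition state the two forming bonds stand, on average, at 30% of their change in bond order; under 40% counts as early and over 60% as late, so it is early; the per cent of the stretch measures something else, the place on the way.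

Do C10-C1 and C2-C4 change together or one after the other? The blind forecast that C2-C4 would change before C10-C1 along the path holds: along the path C10-C1 lags behind C2-C4. In figures, C2-C4 has made half of its change by 40% of the stretch of the path in which the bonds change, and C10-C1 has made half of its change by 66% of that stretch. Concerning the shape of the path, the blind forecast that the path would run in one stage holds: the path runs in one stage.

How high is the saddle? The calculation gives a barrier of 24.6 kcal/mol in electronic energy above the complex of the two partners at ωB97M-V/def2-TZVP//B3LYP-D3(BJ)/def2-SVP in the gas phase. The path's own figure is a barrier of 20.6 kcal/mol in electronic energy above the complex of the two partners at B3LYP-D3(BJ)/def2-SVP in the gas phase. The blind forecast of 13.0 kcal/mol for the barrier in electronic energy above the complex of the two partners at B3LYP-D3(BJ)/def2-SVP in the gas phase turned out 7.6 kcal/mol too low.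

Now keep your eye on C10-C1 and C2-C4 once more. 99% into the stretch of the path in which the bonds change, the electronic energy at B3LYP-D3(BJ)/def2-SVP in the gas phase stands at 27.7 kcal/mol below the complex of the two partners; C10-C1 is 1.64 Å long (bond order 0.90), C2-C4 is 1.51 Å long (1.01). At 99% of that stretch the path is not yet at its end: the energy there lies 11.3 kcal/mol above the minimum at the product end of the path. The whole step comes with a reaction energy that comes to -39.0 kcal/mol in electronic energy between the minima at the two ends of the path at B3LYP-D3(BJ)/def2-SVP in the gas phase.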